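Start with what the drawing itself can vouch for: `Cc1ccc([C@@H:2]2[CH2:6][C:9](=O)[CH2:8]2)cc1>>Cc1ccc([CH:2]=[CH2:8])cc1.O=[C:9]=[CH2:6]`. The reactant holds a four-membered ring with a ketone in it. C9 bears the carbonyl oxygen, C6 and C8 are the methylene groups on either side of C9, and C2 carries one hydrogen and a benzene ring with a methyl group at its para position. Which bonds have to change? C6-C2 and C8-C9 break, while C6-C9 and C2-C8 each rise to a double bond. C2 and C8 end up in the alkene, and C6 and C9 end up in the ketene.

The step drawn here, read from left to right, is a [2+2] cycloreversion of a cyclobutanone to a ketene and an alkene.

How high should the climb be? The forecaster thought the cleavage of such a ring into two pieces would be a high-energy event. It reasoned that the carbonyl at C9 would let the ketene fragment take up the electrons. It expected the aryl ring on C2 to stabilise partial radical or cationic character at that carbon. The opening of the ring was thought to help as well. And the balance of the whole step? The forecaster reasoned that the two ring bonds lost would be worth more than the new pi bonds. It expected the step to be uphill. It also expected the ring opening and the conjugation of the new double bond with the aryl ring to offset part of that cost.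

Before accepting any number, a sceptic asks what is being counted, and from where. Unless something else is named, an energy here is an electronic energy at ωB97M-V/def2-TZVP on geometries from B3LYP-D3(BJ)/def2-SVP in the gas phase, and a barrier is counted from the reactant at its lowest located minimum. The calculation assigns the step a barrier in electronic energy above the reactant at its lowest located minimum at ωB97M-V/def2-TZVP//B3LYP-D3(BJ)/def2-SVP in the gas phase that comes to 47.7 kcal/mol. The blind forecast of 48.0 kcal/mol for the barrier in electronic energy above the reactant at its lowest located minimum at ωB97M-V/def2-TZVP//B3LYP-D3(BJ)/def2-SVP in the gas phase was 0.3 kcal/mol too high, which counts as a hit.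

Is that the only number that deserves the name? Bring in the nuclear motion one term at a time. Next stands a barrier in electronic energy with zero-point energy above the reactant at its lowest located minimum at ωB97M-V/def2-TZVP//B3LYP-D3(BJ)/def2-SVP in the gas phase that comes to 45.7 kcal/mol. The heat content of the molecules comes in with a barrier in enthalpy above the reactant at its lowest located minimum at ωB97M-V/def2-TZVP//B3LYP-D3(BJ)/def2-SVP in the gas phase that comes to 45.8 kcal/mol. The free energy of activation is the difference in free energy between the saddle point and the reactant, with the thermal and entropic terms included. Its plainest form is a barrier in free energy (harmonic, 1 atm) above the reactant at its lowest located minimum at ωB97M-V/def2-TZVP//B3LYP-D3(BJ)/def2-SVP in the gas phase that comes to 46.4 kcal/mol. A change of standard state brings a barrier in free energy (harmonic, 1 M) above the reactant at its lowest located minimum at ωB97M-V/def2-TZVP//B3LYP-D3(BJ)/def2-SVP in the gas phase that comes to 46.4 kcal/mol. What of the low modes? Their treatment brings a barrier in free energy (low modes after Grimme, 1 atm) above the reactant at its lowest located minimum at ωB97M-V/def2-TZVP//B3LYP-D3(BJ)/def2-SVP in the gas phase that comes to 45.8 kcal/mol, and the other standard state brings a barrier in free energy (low modes after Grimme, 1 M) above the reactant at its lowest located minimum at ωB97M-V/def2-TZVP//B3LYP-D3(BJ)/def2-SVP in the gas phase that comes to 45.8 kcal/mol.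

The method must be questioned too, with the geometries left alone. Keeping the structures of the saddle point and of the minima on both sides as B3LYP-D3(BJ)/def2-SVP gave them, the barrier in electronic energy above the reactant at its lowest located minimum in the gas phase is 38.8 kcal/mol at B3LYP-D3(BJ)/def2-SVP, 45.3 kcal/mol at M06-2X/6-311+G(d,p), 47.6 kcal/mol at ωB97X-D/6-311+G(d,p), 47.1 kcal/mol at ωB97X-D/def2-TZVP and 47.7 kcal/mol at ωB97M-V/def2-TZVP. How far does each stand from the level that made the geometries? Set against B3LYP-D3(BJ)/def2-SVP, M06-2X/6-311+G(d,p)//B3LYP-D3(BJ)/def2-SVP raises the barrier, counted from the reactant at its lowest located minimum, by 6.5 kcal/mol, both in electronic energy in the gas phase. In the same comparison, set against B3LYP-D3(BJ)/def2-SVP, ωB97X-D/6-311+G(d,p)//B3LYP-D3(BJ)/def2-SVP raises the barrier, counted from the reactant at its lowest located minimum, by 8.8 kcal/mol, both in electronic energy in the gas phase. Finally, set against B3LYP-D3(BJ)/def2-SVP, ωB97X-D/def2-TZVP//B3LYP-D3(BJ)/def2-SVP raises the barrier, counted from the reactant at its lowest located minimum, by 8.3 kcal/mol, both in electronic energy in the gas phase.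

Where does the step lead? The cheapest level of the set gives an 18.0 kcal/mol reaction energy in electronic energy between the minima at the two ends of the path at B3LYP-D3(BJ)/def2-SVP in the gas phase. The reference treatment gives a 20.1 kcal/mol reaction energy in electronic energy between the minima at the two ends of the path at ωB97M-V/def2-TZVP//B3LYP-D3(BJ)/def2-SVP in the gas phase. Once the fragments are apart, the calculation arrives at a 24.6 kcal/mol reaction energy in electronic energy between the separate, relaxed molecules of the two sides at ωB97M-V/def2-TZVP//B3LYP-D3(BJ)/def2-SVP in the gas phase. The blind forecast of 27.0 kcal/mol for the reaction energy in electronic energy between the separate, relaxed molecules of the two sides at ωB97M-V/def2-TZVP//B3LYP-D3(BJ)/def2-SVP in the gas phase was 2.4 kcal/mol too high.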